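All four paths start from the same two molecules, the fluorinated diene `F/[CH:4]=[CH:3]/[CH:2]=[CH2:9]` and the brominated cyclic enone `O=C1CC[CH:8]=[C:7]1Br`. In the diene, C4 bears the fluorine and C9 is the unsubstituted methylene end. In the enone, C7 bears the bromine and stands next to the carbonyl carbon, while C8 carries a hydrogen. In every path the reacting atoms form a ring of six atoms at the transition state, and two carbon-carbon bonds form. The product is in each case a bicycle in which the new ring and the ketone ring share two carbons.

The fork has two branches. One concerns which end of the diene meets which carbon of the enone. In the two ortho paths C9-C8 forms and C4-C7 forms, and fluorine and bromine end up on neighbouring carbons, as in `F/[CH:4]=[CH:3]/[CH:2]=[CH2:9].O=C1CC[CH:8]=[C:7]1Br>>O=C1CC[C@H:8]2[CH2:9][CH:2]=[CH:3][C@H:4](F)[C@@:7]12Br`. In the two meta paths C9-C7 forms and C4-C8 forms, as in `F/[CH:4]=[CH:3]/[CH:2]=[CH2:9].O=C1CC[CH:8]=[C:7]1Br>>O=C1CC[C@H:8]2[C@H:4](F)[CH:3]=[CH:2][CH2:9][C@@:7]12Br`. The other branch is the approach, endo or exo, which fixes the relative configuration at C4; the endo meta product is `O=C1CC[C@H]2[C@@H](F)C=CC[C@@]12Br` and the endo ortho product is `O=C1CC[C@@H]2CC=C[C@H](F)[C@]12Br`. Three questions are open. How evenly do the two new bonds close in each path? How far along is each transition state? How high is each barrier?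

The geometries come before the energies. In the optimised structure, C4-C7 at the transition state of the exo ortho path, 2.50 Å, is longer than C9-C8, 2.06 Å. For the next path, C9-C7 at the transition state of the exo meta path, 2.39 Å, is longer than C4-C8, 2.11 Å. With the endo approach, C9-C7 at the transition state of the endo meta path, 2.45 Å, is longer than C4-C8, 2.05 Å. Finally, C9-C8 at the transition state of the endo ortho path, 1.99 Å, is shorter than C4-C7, 2.62 Å.

Distances are one measure of progress, and bond orders are another; by bond order is meant the Wiberg bond order in the IAO basis, at B3LYP-D3(BJ)/def2-SVP. On that measure, at the transition state of the exo ortho path, C4-C7 is less advanced than C9-C8. Likewise, at the transition state of the endo meta path, C4-C8 is further along than C9-C7, and at the transition state of the endo ortho path, C9-C8 is further along than C4-C7. How uneven is each closure when expressed as a single index? The four transition states stand as follows, in rising order of the synchronicity at the transition state: the endo ortho path, 0.56; the exo ortho path, 0.64; the endo meta path, 0.71; the exo meta path, 0.79. As for the overall progress, the two forming bonds have made 35% of their change in bond order on average at the transition state of the exo ortho path, and the two forming bonds have made 34% of their change in bond order on average at the transition state of the endo ortho path. The calculation finds that the transition state is early in all four paths.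

Now the energies need a convention: what follows is electronic energy at ωB97M-V/def2-TZVP on geometries from B3LYP-D3(BJ)/def2-SVP in the gas phase wherever nothing else is named, with each barrier counted from the separated molecules. The four barriers stand in rising order of the barrier in electronic energy above the separated molecules at ωB97M-V/def2-TZVP//B3LYP-D3(BJ)/def2-SVP in the gas phase: the endo ortho path, 19.4 kcal/mol, and the endo meta path, 19.5 kcal/mol, about the same; the exo meta path, 21.6 kcal/mol, and the exo ortho path, 21.8 kcal/mol, about the same. The spread is a range of 2.4 kcal/mol between the lowest and the highest value of the barrier in electronic energy above the separated molecules at ωB97M-V/def2-TZVP//B3LYP-D3(BJ)/def2-SVP in the gas phase in the series. Within the ortho pair, the barrier in electronic energy above the separated molecules at ωB97M-V/def2-TZVP//B3LYP-D3(BJ)/def2-SVP in the gas phase of the endo ortho path lies 2.4 kcal/mol below that of the exo ortho path. Against the exo path of the other regiochemistry, the barrier in electronic energy above the separated molecules at ωB97M-V/def2-TZVP//B3LYP-D3(BJ)/def2-SVP in the gas phase of the endo ortho path lies 2.2 kcal/mol below that of the exo meta path. The products can be ordered in the same way, in rising order of the reaction energy in electronic energy between the separate, relaxed molecules of the two sides at ωB97M-V/def2-TZVP//B3LYP-D3(BJ)/def2-SVP in the gas phase: the endo meta path, -45.2 kcal/mol, and the exo meta path, -44.9 kcal/mol, about the same; the endo ortho path, -43.0 kcal/mol, and the exo ortho path, -42.5 kcal/mol, about the same.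

There remains the comparison of the two endo paths. Computed from the common zero, the barrier in electronic energy above the separated molecules at ωB97M-V/def2-TZVP//B3LYP-D3(BJ)/def2-SVP in the gas phase of the endo ortho path and that of the endo meta path lie 0.1 kcal/mol apart, which counts as about the same. On the verdict, the endo ortho path and the endo meta path lie too close to name a winner.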